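The forecaster pictured a cyclic shift of bonds on seeing the structures. Those structures, as one labelled reaction, are `c1cnc(-c2cnc(N(C(C)C)[C:6]([O:9][C:8]([CH3:5])(C)C)=[O:2])cc2)c2cc(c(OC)cc21)OC>>c1nc(-c2ccc(nc2)N(C(C)C)[C:6]([OH:2])=[O:9])c2c(c1)cc(c(OC)c2)OC.[C:8](C)(C)=[CH2:5]`. This is a loss of isobutene from a tert-butyl carbamate.

The forecaster reasoned that O2 would reach back for H5 on C5 while O9-C8 broke. The forecaster argued that the tertiary carbon C8 should bear positive charge well. O9-C8 should therefore stretch ahead of the hydrogen transfer. The forecaster pictured a structure with the character of an ion pair, tert-butyl cation on one side and carbamate anion on the other. The proton would then go from a methyl group made acidic by the cationic centre to a strongly basic oxygen.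

For the barrier, the forecaster thought the nitrogen lone pair should feed the carbonyl and make O2 more basic than in a plain ester. That should lower the barrier slightly. The forecaster reasoned that the pyridine ring should compete for the lone pair, and it expected no large gain. The distant isoquinoline part should do almost nothing. The forecaster inferred its figure for the barrier from eliminations of this type in the gas phase, without help for charge separation. The forecaster expected H5 to be late in leaving relative to the heavy-atom cleavage. H5 should sit near the midpoint between C5 and O2, a little closer to C5.

A neural network potential named OrbMol v2 produced both energies and geometries. The potential approximates ωB97M-V with def2-TZVPD. Each electronic energy carries a correction from a small network trained on similar steps at the potential's target DFT level. Numbers mean gas-phase electronic energy, measured from the reactant-side minimum. The climb comes out as a barrier of 41.9 kcal/mol. The blind forecast of 40.0 kcal/mol for the barrier came out 1.9 kcal/mol too low. The energy balance of the step is a reaction energy that comes to 11.3 kcal/mol between the two end minima, with the products still together as one complex. The barrier belongs to one initial conformer.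

GFN2-xTB gave the Wiberg bond orders. The carbamate carbon C6 carries a bond order of 1.34 for C6-O2 at the saddle point and a bond order of 1.43 for C6-O9. The tert-butyl carbon C8 carries a bond order of 0.23 for O9-C8 and a bond order of 1.36 for C8-C5. The transferring hydrogen H5 shows a bond order of 0.53 for C5-H5 and a bond order of 0.30 for O2-H5. In length, O9-C8 shows O9-C8 of length 1.46 Å at the start of the path and an O9-C8 distance of 2.14 Å at the saddle point.

On the carbon side of H5 stand a C5-H5 distance of 1.09 Å in the path's first minimum and a C5-H5 distance of 1.26 Å in the transition state. The guess of 1.28 Å for C5-H5 ended up 0.02 Å too long. Across on the oxygen side, the calculation finds O2-H5 measuring 0.98 Å in the path's last minimum and an O2-H5 distance of 1.38 Å at the saddle. The guess of 1.36 Å for O2-H5 turned out 0.02 Å too short. Zero-point energy is missing from the electronic energies, and a hydrogen moves in this step.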